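`O=c1o[cH:6][cH:7][cH:3][cH:1]1.C[C:4](C(F)(F)F)=[CH2:5]`

The bonds to be made are C1-C5 and C6-C4, each joining an atom of one molecule to an atom of the other in `O=c1o[cH:6][cH:7][cH:3][cH:1]1.C[C:4](C(F)(F)F)=[CH2:5]>>C[C@:4]1(C(F)(F)F)[C@@H:6]2OC(=O)[C@@H:1]([CH:3]=[CH:7]2)[CH2:5]1`. The step drawn here, read from left to right, is a Diels-Alder reaction of a 2-pyrone with an alkene. On the left stands the pyrone `O=c1[cH:1][cH:3][cH:7][cH:6]o1`, a six-membered ring of five carbons and one oxygen, with a carbonyl group on the carbon next to that oxygen. Going round from the ring oxygen, the labelled atoms run C6, C7, C3, C1: C6 carries a hydrogen and is bonded to the ring oxygen, while C1 carries a hydrogen and is bonded to the carbonyl carbon. Beside it stands the alkene `[CH2:5]=[C:4](C)C(F)(F)F`, in which C4 bears a methyl group and a trifluoromethyl group and C5 is a methylene end. On the right stands one molecule, the bridged lactone `C[C@@:4]1(C(F)(F)F)[CH2:5][C@@H:1]2[CH:3]=[CH:7][C@H:6]1OC2=O`. No bond breaks as drawn. C5-C4 drops to a single bond. C1-C3 and C7-C6 each drop to a single bond, and C3-C7 rises to a double bond. C1 and C6 are the bridgeheads of the product; the bridges between them are C3 with C7, C5 with C4, and the carbonyl carbon with its oxygen. The product is drawn with defined configuration at C1, C4 and C6. By reaction energy is meant the difference between the separate, relaxed molecules of the two sides; one set of geometries, optimised at B3LYP-D3(BJ)/def2-SVP, serves both levels; the comparison is of electronic energies in the gas phase. From B3LYP-D3(BJ)/def2-SVP to B3LYP-D3(BJ)/def2-TZVP this step's reaction energy goes from -25.5 kcal/mol to -17.2 kcal/mol; the shift is +8.3 kcal/mol. Over 317 counted steps of this class, shifts run from +6.2 kcal/mol to +8.4 kcal/mol in eight cases of ten, with a median of +7.0 kcal/mol; this step, one of those counted, lies inside that span. As to a further step of the class, the reaction energy at B3LYP-D3(BJ)/def2-TZVP is estimated as the one at B3LYP-D3(BJ)/def2-SVP plus 7.0 kcal/mol, with a margin of 1.4 kcal/mol, that span's farthest reach from its median; what the margin covers is the shift's spread among the counted steps, not the error of either level. For this step the rule yields -25.5 kcal/mol plus 7.0 kcal/mol, that is -18.5 kcal/mol, against -17.2 kcal/mol at B3LYP-D3(BJ)/def2-TZVP; the difference, 1.3 kcal/mol, is inside the margin. On the same geometries the more reliable ωB97M-V/def2-TZVP gives this step a reaction energy of -29.8 kcal/mol.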